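`O=[S@:4]1[O:7][CH2:1][CH:5]=[CH:3][C@H:2]1c1ccccn1`

Two bonds have to break, C2-S4 and C1-O7, and the reaction as drawn is `O=[S@:4]1[O:7][CH2:1][CH:5]=[CH:3][C@H:2]1c1ccccn1>>O=[S:4]=[O:7].c1ccc(/[CH:2]=[CH:3]\[CH:5]=[CH2:1])nc1`. The step drawn here, read from left to right, is a retro-hetero-Diels-Alder loss of sulfur dioxide from a sultine to a diene. The left side is one molecule, a six-membered ring of S4, O7, C1, C5, C3 and C2 in that order. S4 is a stereocentre: it is joined to C2 and O7 in the ring and carries a second oxygen, doubly bonded, outside the ring. C2 is the other stereocentre, with one hydrogen and a pyridine ring, attached through the pyridine carbon next to nitrogen. C1 is a methylene group joined to O7, and C5 and C3 carry one hydrogen each and share the ring's one carbon-carbon double bond. The right side holds two molecules. One is sulfur dioxide, made of S4, O7 and the second oxygen. The other is an open-chain diene running C2, C3, C5, C1, with the pyridine ring on C2 and a methylene end at C1. Across C2-C3 the pyridine ring and C5 are drawn cis. No pair of atoms is joined anew on the product side. C2-C3 rises to a double bond, C5-C1 rises to a double bond and O7-S4 rises to a double bond, while C3-C5 drops to a single bond. Both stereocentres are gone in the products. Reaction energies are differences between the separate, relaxed molecules of the two sides; the geometries come from B3LYP-D3(BJ)/def2-SVP and stay the same at both levels; electronic energies in the gas phase are used throughout. From B3LYP-D3(BJ)/def2-SVP to ωB97M-V/def2-TZVP this step's reaction energy goes from 12.6 kcal/mol to 8.5 kcal/mol, a shift of -4.1 kcal/mol. Over 326 counted steps of this class, shifts run from -6.9 kcal/mol to -4.1 kcal/mol in eight cases of ten, with a median of -5.8 kcal/mol; this step is among those counted and lies at the upper end of that span. As to a further step of the class, take 5.8 kcal/mol off its reaction energy at B3LYP-D3(BJ)/def2-SVP to estimate the one at ωB97M-V/def2-TZVP, usually to within 1.7 kcal/mol (how far that span reaches from its median); the margin is on the shift between the two levels alone, not on how accurate either level is. Applied to this step, the rule turns 12.6 kcal/mol into 6.8 kcal/mol (less 5.8 kcal/mol), where ωB97M-V/def2-TZVP gives 8.5 kcal/mol; the two values lie 1.7 kcal/mol apart, inside the margin.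

How often such an estimate holds was counted on some computed cases of the class; for further cases it may hold less often.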